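Let us put the reaction on the board and read it as drawn: `C1CC1[CH2:6][OH:7].C[C:1](C(F)(F)F)=[O:2]>>C1CC1[CH:6]=[O:7].C[C@H:1](C(F)(F)F)[OH:2]`. On the left stands the alcohol `[OH:7][CH2:6]C1CC1`, with a cyclopropyl group on C6, the carbon that also carries O7 and H6. Its partner is the ketone `C[C:1](=[O:2])C(F)(F)F`, with a methyl group and a trifluoromethyl group on C1. In the second reaction the ketone stays and the alcohol becomes `COC[CH2:6][OH:7]`, with a methoxymethyl group on C6.

The one change sits on C6 itself, an atom that loses a bond. Tracing the labels, we see that H6-C6 breaks and H6-C1 forms. In the same step O7-H7 breaks and H7-O2 forms, C6-O7 rises to a double bond and C1-O2 drops to a single bond.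

From the structures one would expect C6 to take on positive, carbonyl-like character as H6 departs. The forecaster reasoned that the bent bonds of the cyclopropyl ring would donate into that center. It argued that the oxygen of the methoxymethyl group would pull electron density through the bonds. It also thought that an internal contact with the hydroxyl would settle the free alcohol further. The forecaster expected the cyclopropyl member to have the lower barrier. It reasoned that the charge would be partial and that this would limit the gap.

Barriers are counted from the separated molecules; unless something else is named they are given in electronic energy, in the gas phase, at ωB97M-V/def2-TZVP//B3LYP-D3(BJ)/def2-SVP. On the direction of the effect, the blind forecast that the cyclopropyl member would have the lower barrier holds: the barrier in electronic energy above the separated molecules at ωB97M-V/def2-TZVP//B3LYP-D3(BJ)/def2-SVP in the gas phase for the cyclopropyl member, 25.5 kcal/mol, is lower than that for the methoxymethyl member, 30.1 kcal/mol. Going from the cyclopropyl member to the methoxymethyl member in the calculation, the barrier in electronic energy above the separated molecules at ωB97M-V/def2-TZVP//B3LYP-D3(BJ)/def2-SVP in the gas phase of the methoxymethyl member lies 4.6 kcal/mol above that of the cyclopropyl member. The blind forecast of 2.0 kcal/mol for the gap by which the cyclopropyl member would lie below the other, both barriers taken in electronic energy above the separated molecules at ωB97M-V/def2-TZVP//B3LYP-D3(BJ)/def2-SVP in the gas phase, came out 2.6 kcal/mol too small.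

Now we turn to the transition states, one pair of bonds at a time. A word on our bookkeeping: the bond orders are of Wiberg's kind, in the IAO basis, at B3LYP-D3(BJ)/def2-SVP. The transition state is central in both members. The group stands on C6, and the pair to ask about next is H6-C6 with H6-C1. The two members are about the same in the H6-C1 distance, the H6-C6 distance, the mean share of their change in bond order that the four forming and breaking bonds have made and the synchronicity, all at the transition state.

Then we take H7-O2 and O7-H7. For the forming bond, H7-O2 at the transition state of the methoxymethyl member, 1.22 Å, is shorter than that bond at the transition state of the cyclopropyl member, 1.28 Å. For the breaking bond to the same hydrogen, O7-H7 at the transition state of the methoxymethyl member, 1.17 Å, is longer than that bond at the transition state of the cyclopropyl member, 1.12 Å.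

Now we compare the bonds inside each member. At the transition state of the cyclopropyl member, H7-O2 and O7-H7 are about equally far along, and H6-C6 and H6-C1 are about equally far along at the transition state of the cyclopropyl member. H6-C1, H7-O2, H6-C6 and O7-H7 are about equally far along at the transition state of the methoxymethyl member.

Where does the step end on each side? The reaction energy in electronic energy between the separate, relaxed molecules of the two sides at ωB97M-V/def2-TZVP//B3LYP-D3(BJ)/def2-SVP in the gas phase for the cyclopropyl member, -7.9 kcal/mol, is lower than that for the methoxymethyl member, -1.1 kcal/mol. One more pair of barriers belongs on the board: the barrier in electronic energy above the separated molecules at B3LYP-D3(BJ)/def2-SVP in the gas phase for the methoxymethyl member, 20.2 kcal/mol, is higher than that for the cyclopropyl member, 15.7 kcal/mol.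

Does the H7-O2 distance at the transition state go along with the barrier in this pair?

In this pair the lower barrier in electronic energy above the separated molecules at ωB97M-V/def2-TZVP//B3LYP-D3(BJ)/def2-SVP in the gas phase goes with the longer H7-O2 distance at the transition state.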